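The bonds to be made in `C[c:6]1[cH:5][cH:8]c(=O)o[cH:4]1.CS[C:2]#[C:7]C>>CS[C:2]1=[C:7](C)[C@H:8]2C(=O)O[C@@H:4]1[C:6](C)=[CH:5]2` are C8-C7 and C4-C2, and no bond breaks as drawn. As drawn, from left to right, this step is a Diels-Alder reaction of a 2-pyrone with an alkyne. The pyrone ring carries a methyl group on C6. C8 stands next to the carbonyl carbon and C4 next to the ring oxygen, while C7 carries a methyl group and C2 a methylthio group. In the drawn product C5-C6 rises to a double bond, C2-C7 drops from a triple to a double bond, C8-C5 drops to a single bond and C6-C4 drops to a single bond.

How high is the barrier of this step? Which kind of energy does that number belong to, and from which starting point is it counted?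

As a convention, what follows is electronic energy at ωB97M-V/def2-TZVP on geometries from B3LYP-D3(BJ)/def2-SVP in the gas phase wherever nothing else is named, with each barrier counted from the separated molecules. The step then has a barrier of 21.3 kcal/mol in electronic energy above the separated molecules at ωB97M-V/def2-TZVP//B3LYP-D3(BJ)/def2-SVP in the gas phase. The next kind of energy brings a barrier of 22.2 kcal/mol in electronic energy with zero-point energy above the separated molecules at ωB97M-V/def2-TZVP//B3LYP-D3(BJ)/def2-SVP in the gas phase. After it comes a barrier of 21.7 kcal/mol in enthalpy above the separated molecules at ωB97M-V/def2-TZVP//B3LYP-D3(BJ)/def2-SVP in the gas phase. The free energy of activation is the difference in free energy between the saddle point and the starting state at a stated temperature and standard state, the quantity that enters the rate constant of transition state theory. For this step the calculation gives a barrier of 35.8 kcal/mol in free energy (harmonic, 1 atm) above the separated molecules at ωB97M-V/def2-TZVP//B3LYP-D3(BJ)/def2-SVP in the gas phase. A different treatment of the low modes yields a barrier of 36.2 kcal/mol in free energy (low modes after Grimme, 1 atm) above the separated molecules at ωB97M-V/def2-TZVP//B3LYP-D3(BJ)/def2-SVP in the gas phase. The standard state is the remaining choice, and the two treatments then bring a barrier of 33.9 kcal/mol in free energy (harmonic, 1 M) above the separated molecules at ωB97M-V/def2-TZVP//B3LYP-D3(BJ)/def2-SVP in the gas phase and a barrier of 34.3 kcal/mol in free energy (low modes after Grimme, 1 M) above the separated molecules at ωB97M-V/def2-TZVP//B3LYP-D3(BJ)/def2-SVP in the gas phase.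

All of these count from the separated molecules. The two partners also form a complex, the minimum at the reactant end of the path, and that minimum is a starting point of its own. From there the step has a barrier of 28.6 kcal/mol in electronic energy above the complex of the two partners at ωB97M-V/def2-TZVP//B3LYP-D3(BJ)/def2-SVP in the gas phase. Beside it stands a barrier of 30.3 kcal/mol in free energy (low modes after Grimme, 1 M) above the complex of the two partners at ωB97M-V/def2-TZVP//B3LYP-D3(BJ)/def2-SVP in the gas phase. The gap between the two zeros can be given directly: counted from the complex of the two partners the barrier in electronic energy at B3LYP-D3(BJ)/def2-SVP in the gas phase is 9.5 kcal/mol higher than counted from the separated molecules. Keep basis-set superposition in mind: with a double-zeta basis, partners that sit close use each other's basis functions, so the complex and the saddle point both come out a few kcal/mol too low relative to the separated molecules.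

Where does the step lead? The step has a reaction energy in electronic energy between the minima at the two ends of the path at B3LYP-D3(BJ)/def2-SVP in the gas phase that comes to -28.3 kcal/mol. The path shows a reaction energy in electronic energy between the minima at the two ends of the path at ωB97M-V/def2-TZVP//B3LYP-D3(BJ)/def2-SVP in the gas phase that comes to -32.8 kcal/mol.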